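A: The step as drawn: `CCC[C:2]1=[CH:6][C:4](=O)[C@@H:8]1C>>CCC/[C:2]([CH:6]=[C:4]=O)=[CH:8]/C`. The reactant holds a four-membered ring. Its atoms are C2, C6, C4 and C8. C2 carries the propyl group and is double-bonded to C6, which carries one hydrogen. C4 is the carbonyl carbon. C8 carries the methyl group and one hydrogen, and it is joined to both C2 and C4.

B: And the right-hand side?

A: The ring is open there. C4-C8 breaks. C4-C6 rises to a double bond, C2-C8 rises to a double bond, and C6-C2 drops to a single bond. The propyl group stays on C2 and the methyl group stays on C8. The open chain runs from C8 through C2 and C6 to C4, with the oxygen at its end.

A: The step drawn here, read from left to right, is an electrocyclic ring opening of a cyclobutenone to a vinylketene.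

B: How high is the climb to the saddle point? From where is it counted, what do other levels give on the same structures, and what does a continuum medium do to the figure?

A: Barriers are counted from the reactant at its lowest located minimum; unless something else is named they are given in electronic energy, in the gas phase, at ωB97M-V/def2-TZVP//B3LYP-D3(BJ)/def2-SVP. The calculation finds a barrier of 32.3 kcal/mol at ωB97M-V/def2-TZVP//B3LYP-D3(BJ)/def2-SVP in the gas phase, in electronic energy, above the reactant at its lowest located minimum.

B: The path also has a minimum of its own at the reactant end. What is the figure from that zero?

A: That count yields a barrier of 31.9 kcal/mol at ωB97M-V/def2-TZVP//B3LYP-D3(BJ)/def2-SVP in the gas phase, in electronic energy, above the minimum at the reactant end of the path.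

B: Now the level. What do the other methods say on the same structures?

A: Keeping the structures of the saddle point and of the minima on both sides as B3LYP-D3(BJ)/def2-SVP gave them, the barrier in electronic energy above the reactant at its lowest located minimum in the gas phase is 29.4 kcal/mol at B3LYP-D3(BJ)/def2-SVP, 31.5 kcal/mol at M06-2X/def2-TZVP, 30.9 kcal/mol at PBE0-D3(BJ)/def2-TZVP and 32.3 kcal/mol at ωB97M-V/def2-TZVP.

B: And measured against the level that produced the geometries?

A: With B3LYP-D3(BJ)/def2-SVP as the reference, M06-2X/def2-TZVP//B3LYP-D3(BJ)/def2-SVP gives a barrier, counted from the reactant at its lowest located minimum, that is 2.1 kcal/mol higher, in electronic energy in the gas phase. With B3LYP-D3(BJ)/def2-SVP as the reference, PBE0-D3(BJ)/def2-TZVP//B3LYP-D3(BJ)/def2-SVP gives a barrier, counted from the reactant at its lowest located minimum, that is 1.5 kcal/mol higher, in electronic energy in the gas phase.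

B: What about the continuum media?

A: The barrier, counted from the reactant at its lowest located minimum, rises by 1.9 kcal/mol on the way from the gas phase into a conductor-like polarizable continuum model of acetonitrile, at B3LYP-D3(BJ)/def2-SVP, in electronic energy. Next comes a second model: the barrier, counted from the reactant at its lowest located minimum, rises by 1.9 kcal/mol on the way from the gas phase into the SMD (solvation model based on density) continuum model of acetonitrile, at B3LYP-D3(BJ)/def2-SVP, in electronic energy. The third case reads: the barrier, counted from the reactant at its lowest located minimum, rises by 1.2 kcal/mol on the way from the gas phase into the SMD (solvation model based on density) continuum model of toluene, at B3LYP-D3(BJ)/def2-SVP, in electronic energy.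

B: Where does the step lead, once the chain is open?

A: The step has a reaction energy of -1.2 kcal/mol at B3LYP-D3(BJ)/def2-SVP in the gas phase, in electronic energy, between the minima at the two ends of the path. The step also has a reaction energy of 0.8 kcal/mol at ωB97M-V/def2-TZVP//B3LYP-D3(BJ)/def2-SVP in the gas phase, in electronic energy, between the minima at the two ends of the path.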